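How far along its path does the saddle point of the step `C[C@H:5]1[CH:8]=[C:4](C=O)[CH2:3][C:6]1=[O:1]>>C/[CH:5]=[CH:8]/[C:4](C=O)=[CH2:3].[C-:6]#[O+:1]` lie, and where does that place the step among the others of its class?

The bonds to be broken are C5-C6 and C3-C6, the two ring bonds that tie the carbonyl carbon C6 to the remainder of the molecule. The other changes are changes of order between atoms that are already joined. C5-C8 rises to a double bond, and C4-C3 rises to a double bond. C8-C4 drops to a single bond. C6-O1 goes from the double bond of the ketone to the triple bond of the small product.

As drawn, from left to right, this step is a cheletropic loss of carbon monoxide from a cyclic ketone to a diene.

The reactant, `C[C@H:5]1[CH:8]=[C:4](C=O)[CH2:3][C:6]1=[O:1]`, is a ketone with a ring of five atoms, and that ring holds one carbon-carbon double bond. Going round it by label, C6 carries the carbonyl oxygen O1 and is joined to C5 and C3. C5 is joined to C8, C8 is double-bonded to C4, and C4 is joined by a single bond to C3, which closes the ring at C6.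

The groups on these atoms are few. C5 is a stereocentre and bears a methyl group and one hydrogen. C8 bears one hydrogen. C4 bears a formyl group, whose carbon and oxygen stand outside the list of bonds that change. C3 is a methylene group with two hydrogens. The ketone carbon C6 therefore has the methyl-bearing carbon C5 on one side and the methylene carbon C3 on the other, and the formyl group stands on C4, next to C3 and C8.

The larger product is the diene `[CH2:3]=[C:4](C=O)/[CH:8]=[CH:5]/C`, an open chain that runs C3, C4, C8, C5. C3 is now a methylene end. C4 still bears the formyl group, and C5 still bears the methyl group and its hydrogen, though it is a stereocentre no more. The double bond between C5 and C8 is drawn trans. The second product, `[C-:6]#[O+:1]`, is carbon monoxide, made up of C6 and O1 alone, with a formal negative charge on C6 and a formal positive charge on O1.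

Counted from the minimum at the reactant end of the path, the energies are electronic, at B3LYP-D3(BJ)/def2-SVP in the gas phase; how far a bond has come is measured by the share made of its change in Wiberg bond order from end to end of the path. This step's barrier is 47.2 kcal/mol and its reaction energy +24.6 kcal/mol. At the saddle point C5-C6 measures 2.36 Å (bond order 0.28) and C3-C6 measures 1.93 Å (bond order 0.52). 59%: so far, on the mean, the two breaking bonds have come at the saddle point; over 333 steps of the class, computed alike, the median is 58%, and the middle eight tenths run from 56% to 60%: this step lies at the upper edge of that span, within a point of its end. Up to a reaction energy of +28.4 kcal/mol, their median, these steps make up the less uphill half, with saddle points at a median of 57%; the other half at 58%: within a point of each other: in this class the two halves do not part; this step is of the less uphill half. From class to class: of the 87 classes computed alike, the third whose median reaction energies are the most downhill (-107.9 kcal/mol to -31.5 kcal/mol) has its classes' saddle points at a median of 27%, the middle third 39%, the third at the uphill end (-9.5 kcal/mol to +39.7 kcal/mol) 51%; this step's class, at +28.4 kcal/mol, is of the last third; for related steps textbooks know this direction, the more downhill the earlier the saddle point, as the Hammond postulate. A next step of this step's class has 2 points to allow for around the class's median: eight of ten or more of its steps keep within that.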